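The methoxy member: `CO[C-:3]([CH:4]=[CH2:7])[N+:2]#[C:1]C>>CO[C:3]1=[CH:4][CH2:7][C:1](C)=[N:2]1`. The 4-pyridyl member: `C[C:1]#[N+:2][C-:3](c1ccncc1)[CH:4]=[CH2:7]>>C[C:1]1=[N:2][C:3](c2ccncc2)=[CH:4][CH2:7]1`. Taken from left to right as drawn, the one reaction is a 1,5-electrocyclisation of a C-vinyl nitrile ylide and so is the other.

Shared by the methoxy member and the 4-pyridyl member: the methyl group on C1, N2 linking C1 to C3, and the two-carbon unit C4 and C7 attached at C3. Left-hand side, either member: an open chain with C1 triple-bonded to N2, a positive charge on N2, a negative charge on C3, and a double bond C4-C7. Right-hand side: a neutral five-membered ring. Its atoms run C1, N2, C3, C4, C7 and back to C1. New on the right is the single bond C1-C7. C3-C4 rises to a double bond. C4-C7 drops to a single bond. C1-N2, triple on the left, is a double bond on the right. The one changed group sits on C3 on both sides: a methoxy group, bound through oxygen, in the methoxy member, and a 4-pyridyl ring, bound through a ring carbon, in the 4-pyridyl member. C3 is an atom whose bonds change, and it stands one atom away from each end of the new bond: N2 lies between it and C1, C4 between it and C7.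

The same structures, optimised at B3LYP-D3(BJ)/def2-SVP, are used for both kinds of energy, and the harmonic frequencies come from that level; only the kind of energy changes; level and medium stay B3LYP-D3(BJ)/def2-SVP and the gas phase; right-hand side less left-hand side, taken between the reactant and the product, each at its lowest located minimum: that is either member's reaction energy; which member has the lower, that is the more negative, reaction energy is said only for differences above 1.0 kcal/mol; in the free energies the temperature is 298.15 K and each molecule is an ideal gas at 1 atm. The methoxy member has a reaction energy of -45.8 kcal/mol in electronic energy, the 4-pyridyl member one of -42.1 kcal/mol; the methoxy member's reaction energy is the lower of the two, by 3.7 kcal/mol. In free energy, -41.8 kcal/mol is computed as the reaction energy of the methoxy member, -38.3 kcal/mol as that of the 4-pyridyl member: the methoxy member is lower in reaction energy by 3.5 kcal/mol. Run the 4-pyridyl member's reaction forwards and the methoxy member's backwards, on paper: the energy of that exchange is the 4-pyridyl member's reaction energy less the methoxy member's. The shifts from electronic energy to free energy are +4.0 kcal/mol (the methoxy member) and +3.8 kcal/mol (the 4-pyridyl member); the difference between the two changes by 0.2 kcal/mol, from +3.7 kcal/mol to +3.5 kcal/mol. Within the class (112 counted pairs from 98 reactions), the median sizes are 3.9 kcal/mol for the shift of a reaction energy and 0.6 kcal/mol for the change of a difference; in eight pairs out of ten the change stays at 1.1 kcal/mol or less; 81 pairs can be ranked in electronic energy, and in free energy the ranking is unchanged in 78, reversed in none and lost, as too close, in 3; this pair was itself counted. If a further pair from the class is to be judged, the difference in electronic energy is kept as the estimate in free energy, with 1.1 kcal/mol either way covering eight cases out of ten; of the 81 ranked pairs the ranking survives in 78; one reaction energy alone shifts by 3.9 kcal/mol in the median, at least double the 0.6 kcal/mol of a difference; agreement between the two settings is counted; the accuracy of the harmonic treatment is a separate matter. Held against that rule, this pair's difference changes by 0.2 kcal/mol, within the rule's 1.1 kcal/mol; and the methoxy member keeps the lower reaction energy from electronic energy to free energy.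

How often such an estimate holds was counted on some computed cases of the class; for further cases it may hold less often.

With the geometries unchanged, a better level, ωB97M-V/def2-TZVP, gives electronic reaction energies of -54.4 kcal/mol for the methoxy member and -51.5 kcal/mol for the 4-pyridyl member.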